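Start with the drawing. `CO[c:5]1[cH:1][cH:3]o[cH:7]1` is a five-membered ring of four carbons and one oxygen, and a methoxy group sits on C5. C5 is bonded to C1 and to C7, and C1 is bonded to C3. C3 and C7 are the two carbons joined to the ring oxygen, and they are the ends of the stretch C3, C1, C5, C7 that reacts. The methoxy-bearing carbon stands directly beside C7 and one atom further from C3. The partner, `[CH2:8]=[CH:9]C(N)=O`, has its double bond between C8 and C9. The amide group sits on C9, and C8 is a plain methylene end.

Those four carbons and the alkene can join in two ways. In the meta pairing C3-C8 and C7-C9 form, written out for the endo path as `CO[c:5]1[cH:1][cH:3]o[cH:7]1.NC(=O)[CH:9]=[CH2:8]>>CO[C:5]1=[CH:1][C@H:3]2O[C@@H:7]1[C@@H:9](C(N)=O)[CH2:8]2`. In the para pairing C3-C9 and C7-C8 form, written out for the endo path as `CO[c:5]1[cH:1][cH:3]o[cH:7]1.NC(=O)[CH:9]=[CH2:8]>>CO[C:5]1=[CH:1][C@H:3]2O[C@@H:7]1[CH2:8][C@H:9]2C(N)=O`. In both pairings C1-C5 rises to a double bond, C3-C1 and C5-C7 drop to single bonds, and C8-C9 drops to a single bond. At the transition state the reacting atoms form a ring of six atoms. Each pairing comes as an endo and an exo path, and the four paths go by the names endo meta, endo para, exo meta and exo para.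

The forecaster reasoned that the methoxy group would push electron density most strongly onto the ring end next to it, C7. It reasoned that the amide group on C9 would leave C8 as the alkene carbon most ready to accept that density. The forecaster thought that the matched pairing should be C7 with C8 and C3 with C9, and that both meta paths would lie above both para paths. The forecaster argued that the endo path would lie below the exo path in each pairing because the amide carbonyl should keep a contact with the furan ring. The forecaster expected that the barriers would run endo para, exo para, endo meta, exo meta.

What follows is electronic energy at ωB97M-V/def2-TZVP on geometries from B3LYP-D3(BJ)/def2-SVP in the gas phase wherever nothing else is named, with each barrier counted from the separated molecules. The blind forecast that the barriers would rise in the order the endo para path, the exo para path, the endo meta path and the exo meta path does not hold: in rising order of the barrier in electronic energy above the separated molecules at ωB97M-V/def2-TZVP//B3LYP-D3(BJ)/def2-SVP in the gas phase: the endo para path, 11.8 kcal/mol; the endo meta path, 13.9 kcal/mol; the exo para path, 16.6 kcal/mol; the exo meta path, 18.3 kcal/mol.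

The transition states are the next thing to read, path by path. By bond order is meant the Wiberg bond order in the IAO basis, at B3LYP-D3(BJ)/def2-SVP. In the optimised structures, C3-C8 at the transition state of the endo meta path, 1.99 Å, is shorter than C7-C9, 2.34 Å. Turning to the para pairing on the endo side, C7-C8 at the transition state of the endo para path, 1.91 Å, is shorter than C3-C9, 2.55 Å, and at the transition state of the endo para path, C7-C8 is further along than C3-C9. The exo meta path comes next: C3-C8 at the transition state of the exo meta path, 1.98 Å, is shorter than C7-C9, 2.29 Å. Then the exo para path: C3-C9 at the transition state of the exo para path, 2.35 Å, is longer than C7-C8, 1.99 Å, and at the transition state of the exo para path, C3-C9 is less advanced than C7-C8.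

How far have the two new bonds come at each saddle point? For the meta pairing on the endo side, on average the two forming bonds stand at 43% of their change in bond order at the transition state of the endo meta path. For the para pairing on the endo side, on average the two forming bonds stand at 40% of their change in bond order at the transition state of the endo para path. On the exo side, on average the two forming bonds stand at 45% of their change in bond order at the transition state of the exo meta path, and on average the two forming bonds stand at 42% of their change in bond order at the transition state of the exo para path. The transition state is central in all four paths. How evenly the two bonds form is a separate question: in rising order of the synchronicity at the transition state: the endo para path, 0.59; the exo para path, 0.76, and the endo meta path, 0.79, and the exo meta path, 0.80, about the same.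

Now the two endo paths, which differ in the pairing. The endo para path is favoured over the endo meta path, of the paths computed. In numbers, the barrier in electronic energy above the separated molecules at ωB97M-V/def2-TZVP//B3LYP-D3(BJ)/def2-SVP in the gas phase of the endo para path lies 2.1 kcal/mol below that of the endo meta path. Across all four paths the calculation comes to a range of 6.5 kcal/mol between the lowest and the highest value of the barrier in electronic energy above the separated molecules at ωB97M-V/def2-TZVP//B3LYP-D3(BJ)/def2-SVP in the gas phase in the series.

Last come the products. In rising order of the reaction energy in electronic energy between the separate, relaxed molecules of the two sides at ωB97M-V/def2-TZVP//B3LYP-D3(BJ)/def2-SVP in the gas phase: the exo para path, -22.6 kcal/mol, and the exo meta path, -22.3 kcal/mol, about the same; the endo meta path, -21.1 kcal/mol, and the endo para path, -21.0 kcal/mol, about the same.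

Does the reaction energy go along with the barrier here?

Among the four paths, in every pair that differs in both, the lower barrier in electronic energy above the separated molecules at ωB97M-V/def2-TZVP//B3LYP-D3(BJ)/def2-SVP in the gas phase goes with the higher reaction energy between the separate, relaxed molecules of the two sides; in two further pairs the barrier differs though the reaction energy does not.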